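Which bonds have to be made and broken in this reaction, `CO[B:1](OC)[CH2:3][C:5](c1ccccc1F)=[O:6]>>CO[B:1](OC)[O:6][C:5](c1ccccc1F)=[CH2:3]`?

B1-O6 is the new bond, and B1-C3 is the bond that breaks. The step drawn here, read from left to right, is a 1,3-shift of boron from carbon to oxygen in an alpha-boryl ketone.

Take the left side, `CO[B:1]([CH2:3][C:5](=[O:6])c1ccccc1F)OC`. The boron atom B1 carries two methoxy groups through their oxygens, and its third partner is C3, a methylene carbon with two hydrogens. C3 is bonded to C5, the carbonyl carbon, and C5 is double-bonded to O6, whose one partner on this side is C5. The third partner of C5 is a benzene ring with a fluorine on the ring carbon next to the point of attachment, an ortho-fluorophenyl group. The molecule is drawn neutral, with no formal charge on any atom.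

Now the right side, `[CH2:3]=[C:5]([O:6][B:1](OC)OC)c1ccccc1F`. B1 has three oxygen partners: the two methoxy oxygens and O6. O6 now has two partners, B1 and C5. C5 bears the ortho-fluorophenyl group and is double-bonded to C3, which ends the molecule as a terminal methylene with two hydrogens and no boron on it. This molecule is also drawn neutral.

Between the two sides, C3-C5 rises to a double bond and C5-O6 drops to a single bond.

Both levels are run on one set of geometries, from B3LYP-D3(BJ)/def2-SVP; all energies are electronic energies in the gas phase; reaction energies are differences between the reactant and the product, each at its lowest located minimum. This step's reaction energy is -15.1 kcal/mol at M06-2X/def2-TZVP and -11.5 kcal/mol at ωB97M-V/def2-TZVP: the reaction energy shifts by +3.6 kcal/mol. Within the class, over 68 counted steps, the shift has its median at +2.8 kcal/mol; +2.5 kcal/mol to +3.6 kcal/mol holds eight of ten; this step is among those counted and lies at the upper end of that span. Given a further step of the class, the estimate of the reaction energy at ωB97M-V/def2-TZVP is the value at M06-2X/def2-TZVP plus 2.8 kcal/mol, allowing 0.8 kcal/mol, as far as that span reaches from the median; such a margin covers the move from one level to the other and says nothing of the error left at the second. Worked on this step, -15.1 kcal/mol plus 2.8 kcal/mol makes -12.3 kcal/mol; the value computed at ωB97M-V/def2-TZVP is -11.5 kcal/mol, 0.8 kcal/mol away, inside the margin.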